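`C[C:7](C)=[N:4]C[C:8](O)=[O:1]`

You have two methyl groups on C7 and a hydroxyl group on C8 in this step: `C[C:7](C)=[N:4]C[C:8](O)=[O:1]>>C[C:7]1(C)[O:1][C:8]2(O)C[N:4]21`. Sorted by what happens to the bonds, this step stands with steps that start from one molecule, from two public data sets, recomputed alike, in which likewise a carbon-nitrogen bond forms, a carbon-oxygen bond forms, a carbon-nitrogen double bond becomes a single bond and a carbon-oxygen double bond becomes a single bond. For the class it counts which bonds change and which of them share an atom, nothing else in the molecule; no member has more than 8 non-hydrogen atoms. What is the reactant? It is one open chain with no ring in it. C7 is the carbon of an imine, with a double bond to N4. N4 carries a methylene group, and that methylene group is bonded to C8, the carbon of a carboxylic acid group, which has a double bond to O1. Which bonds change? C8-N4 forms and C7-O1 forms, while C8-O1 drops to a single bond and C7-N4 drops to a single bond. What is new in the product? It has two rings that share the C8-N4 bond: a ring of three atoms, made of C8, N4 and the methylene carbon, and a ring of four atoms, made of C7, O1, C8 and N4. C7 and C8 now each have four single bonds, N4 has three, each to a carbon, and O1 has two. Barriers from the minimum at the reactant end of the path, in electronic energy, in the gas phase, on geometries optimised at B3LYP-D3(BJ)/def2-SVP. 63.5 kcal/mol at B3LYP-D3(BJ)/def2-SVP, 60.3 kcal/mol at ωB97M-V/def2-TZVP: this step's barrier moves by -3.2 kcal/mol between the two. The 36 steps of its class computed alike show -4.5 kcal/mol in the median for that change, eight of ten between -8.3 kcal/mol and -3.0 kcal/mol: this step lies inside that span. Take the barrier at B3LYP-D3(BJ)/def2-SVP of a next step computed alike and add the median of its class; the barrier at ωB97M-V/def2-TZVP should lie within 3.8 kcal/mol of that: the sum lay that near in eight of ten or more of the steps counted. Left as it stands, this step's 63.5 kcal/mol at B3LYP-D3(BJ)/def2-SVP lies 3.2 kcal/mol from its barrier at ωB97M-V/def2-TZVP; the class's median added gives a sum of 59.0 kcal/mol, 1.3 kcal/mol away: within the allowance. This step is one of the 36 steps counted.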